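As drawn in `[CH:7]#[N+:6][S-:4].C[CH:9]=[O:1]>>C[C@H:9]1[CH:7]=[N:6][S:4][O:1]1`, a methyl group and one hydrogen sit on the carbonyl carbon C9, and one hydrogen sits on C7, the carbon end of the other partner.

The step drawn here, read from left to right, is a 1,3-dipolar cycloaddition of a nitrile sulfide to a carbonyl group.

This way round is one of two ways in which these two partners could add; calculation alone does not settle which way such partners take in an experiment.

The nitrile sulfide `[CH:7]#[N+:6][S-:4]` is an open chain of three heavy atoms, C7, N6 and S4, with a formal positive charge on N6 and a formal negative charge on S4. The aldehyde `C[CH:9]=[O:1]` carries the carbonyl group, with C9 double-bonded to O1. The product `C[C@H:9]1[CH:7]=[N:6][S:4][O:1]1` is a neutral five-membered ring containing carbon, nitrogen, sulfur and oxygen. On the product side, C7-C9 and S4-O1 are new, and no bond between labelled atoms is gone. C7-N6 is triple in the nitrile sulfide and double in the product. C9-O1 is double in the aldehyde and single in the product. C9 now bears O1, C7, the methyl group and one hydrogen, and it is drawn as a stereocentre of one defined configuration.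

A reaction energy is the difference between the separate, relaxed molecules of the two sides; only the level of the energy changes: the geometries are those of B3LYP-D3(BJ)/def2-SVP; electronic energies in the gas phase are used throughout.

At B3LYP-D3(BJ)/def2-SVP this step's reaction energy is -17.2 kcal/mol; at ωB97M-V/def2-TZVP it is -27.6 kcal/mol; that is a shift of -10.4 kcal/mol.

For this class (63 counted steps), the median shift is -8.3 kcal/mol and eight of ten fall between -10.0 kcal/mol and -6.9 kcal/mol; not among those counted, this step lies under that span.

On a further step of the class, the reaction energy at ωB97M-V/def2-TZVP is estimated as the one at B3LYP-D3(BJ)/def2-SVP less 8.3 kcal/mol; the margin is 1.7 kcal/mol, that span's farthest reach from its median; such a margin covers the move from one level to the other and says nothing of the error left at the second.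

Applied to this step, the rule turns -17.2 kcal/mol into -25.5 kcal/mol (less 8.3 kcal/mol); at ωB97M-V/def2-TZVP the calculation gives -27.6 kcal/mol; the difference, 2.1 kcal/mol, is outside the margin.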